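`O=[C:6]=[C:3](Cl)Cl.FC(F)(F)[C:8]#[CH:7]>>O=[C:6]1[C:3](Cl)(Cl)[CH:7]=[C:8]1C(F)(F)F`

`O=[C:6]=[C:3](Cl)Cl.Cl[C:8]#[CH:7]>>O=[C:6]1[C:3](Cl)(Cl)[CH:7]=[C:8]1Cl`

As drawn, from left to right, either reaction is a [2+2] cycloaddition of a ketene with an alkyne to a cyclobutenone.

One change between the two structures: the group on C8 is a trifluoromethyl group in the trifluoromethyl member and a chlorine atom in the chloro member. Everything else in the drawing is shared. The ketene partner is the same molecule in both, with C6 as the carbonyl carbon, double-bonded to oxygen and to C3, and C3 carrying two chlorines. The alkyne partner is a terminal alkyne: C7 carries the hydrogen, C8 carries the varied group, and a triple bond joins the two. Bonds, the same for both members: C3-C7 forms and C6-C8 forms, so two new carbon-carbon bonds link the partners. No bond breaks outright. C3-C6 drops to a single bond, and C8-C7 drops to a double bond. Note for later: the varied group sits directly on C8, an atom that gains a bond, with C7 next door. Products: each is a cyclobutenone, a four-membered carbon ring with a carbonyl group. Going round the ring: C6, C3, C7, C8. C3 keeps both chlorines, C7 keeps its hydrogen, and C8 keeps the varied group, with the carbonyl carbon C6 beside it.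

Both levels use one set of geometries, optimised at B3LYP-D3(BJ)/def2-SVP; the numbers compared are electronic energies in the gas phase; either member's barrier starts from the separated molecules; at 1.0 kcal/mol or less a gap counts as too close to call.

The barriers at B3LYP-D3(BJ)/def2-SVP are 16.5 kcal/mol for the trifluoromethyl member and 16.8 kcal/mol for the chloro member; at 0.3 kcal/mol apart the two are too close to call.

At B3LYP-D3(BJ)/def2-TZVP one finds a barrier of 20.1 kcal/mol for the trifluoromethyl member and of 18.9 kcal/mol for the chloro member; the gap is 1.2 kcal/mol, and the lower barrier is the chloro member's.

The trifluoromethyl member's barrier moves by +3.6 kcal/mol from B3LYP-D3(BJ)/def2-SVP to B3LYP-D3(BJ)/def2-TZVP, the chloro member's by +2.1 kcal/mol; the chloro member's barrier less the trifluoromethyl member's makes a gap of +0.3 kcal/mol before the change and of -1.2 kcal/mol after, a move of 1.5 kcal/mol.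

With 60 pairs of 53 reactions of this class counted, a single barrier moves by a median of 2.9 kcal/mol, the gap of a pair by a median of 0.8 kcal/mol, signs left aside; eight of ten gaps stay within 1.3 kcal/mol; where the gap is called at B3LYP-D3(BJ)/def2-SVP, in 50 pairs, the order holds at B3LYP-D3(BJ)/def2-TZVP in 46, turns in none and is too close to call in 4; this pair is among those counted.

Where a further pair of the class comes in, take the gap at B3LYP-D3(BJ)/def2-SVP as the estimate of the gap at B3LYP-D3(BJ)/def2-TZVP, usually to within 1.3 kcal/mol; a single barrier is another matter: its median move, 2.9 kcal/mol, is at least twice the gap's, 0.8 kcal/mol; these numbers are on the change of level alone, not on how true either level is.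

With 1.5 kcal/mol, the move of this pair's gap lies beyond the allowance of 1.3 kcal/mol; too close to call at B3LYP-D3(BJ)/def2-SVP, the pair's order is called at B3LYP-D3(BJ)/def2-TZVP: the chloro member has the lower barrier.

How often such an estimate holds was counted on some computed cases of the class; for further cases it may hold less often.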